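`C[C:4](Cl)=[C:2]=O.O=[C:3]=[CH:1]Br`

Bonds to make: C4-C3 and C2-C1, in `C[C:4](Cl)=[C:2]=O.O=[C:3]=[CH:1]Br>>C[C@:4]1(Cl)[C:2](=O)[C@H:1](Br)[C:3]1=O`. Bonds to change: C4-C2 and C1-C3 are the two carbon-carbon double bonds of the drawn starting molecules, and each drops to a single bond in the product. No pair of atoms bonded on the left comes apart on the right. So, as drawn, this is two new single bonds plus two double bonds reduced to single ones.

The molecules: one partner is `CC(Cl)=C=O`, a ketene whose terminal carbon carries a methyl group and a chlorine. The other partner is `O=C=CBr`, a ketene whose terminal carbon carries a hydrogen and a bromine. The product is `C[C@]1(Cl)C(=O)[C@H](Br)C1=O`.

The step drawn here, read from left to right, is a [2+2] cycloaddition of two ketenes to a cyclobutane-1,3-dione.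

Now the atoms, one at a time, so I can redraw this from memory. C2 is the central carbon of the chlorinated ketene, bonded to its oxygen and to C4. C3 is the central carbon of the brominated ketene, bonded to its oxygen and to C1. C4 has no hydrogen: its substituents are the methyl group and the chlorine. C1 has one hydrogen and the bromine.

The pairing crosses over between the partners. C4-C3 joins the substituted end of the chlorinated ketene to the central carbon of the brominated one. C2-C1 joins the central carbon of the chlorinated ketene to the substituted end of the brominated one. Each new bond therefore links a carbon bearing substituents to a carbon bearing an oxygen.

Reading round the product ring gives C4, C2, C1, C3 and back to C4, so the ring has four members, all carbon. C2 and C3 are ketone carbons, each keeping its carbon-oxygen double bond. C4 and C1 share no bond, and each is bonded to both C2 and C3. C4 keeps the methyl group and the chlorine, and C1 keeps the hydrogen and the bromine. The product is drawn with a defined configuration at C4 and at C1.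

How far a bond has come means the share that it has made of its change in Wiberg bond order between the path's two ends; energies are electronic, at B3LYP-D3(BJ)/def2-SVP, in the gas phase, counted from the complex of the two partners. 14.9 kcal/mol is the barrier, -29.6 kcal/mol the reaction energy. The saddle point has C4-C3 at 1.84 Å (bond order 0.52) and C2-C1 at 2.72 Å (bond order 0.08). On the mean the two forming bonds have come 33% of their way at the saddle point; the 68 steps of its class computed alike show a median of 39%, eight of ten between 29% and 47%: this step lies inside that span. Cut in two at their median reaction energy, -27.8 kcal/mol, these steps part so: the more downhill half has its saddle points at a median of 33%, the other half at 43%: in this class the bonds have come less far at the saddle points of the more downhill steps; this step is of the more downhill half. The 87 classes computed alike, cut in three by their median reaction energies: in the most downhill third (-107.9 kcal/mol to -31.5 kcal/mol) the classes' saddle points lie at a median of 27%, in the middle third at 39%, in the third at the uphill end (-9.5 kcal/mol to +39.7 kcal/mol) at 51%; this step's class, at -27.8 kcal/mol, is of the middle third; for related steps textbooks know this direction, the more downhill the earlier the saddle point, as the Hammond postulate. In 99 of every 100 steps of this step's class the bond that stands in C4-C3's place is further along at the saddle point than the one in C2-C1's, in 1 the other way round; in 0 the two are level or no call can be made; in this step C4-C3 is the further along. A next step of this step's class has 10 points to allow for around the class's median: eight of ten or more of its steps keep within that; less far the more downhill that next step is.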